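`[H]/N=[C:7](/C)[O:1][C:4](=C)[NH2:6]`

Notes to self on the four-atom ring O1, C4, N6, C7, where every bond change of this step takes place at the saddle point. Starting structure is `[H]/N=[C:7](/C)[O:1][C:4](=C)[NH2:6]`. O1 bridges C7 and C4. C7 is the imine carbon and also carries a methyl group. C4 carries the amino nitrogen N6 and a terminal methylene. The products are `[H]/N=[C:7](/C)[NH2:6]` and `C=[C:4]=[O:1]`, so the amino group has to move from C4 to C7 while the oxygen stays with C4.

Bond by bond: C7-N6 forms. C7-O1 breaks. C4-N6 breaks. C4-O1 rises to a double bond, which leaves C4 doubly bonded on both sides in the small fragment. N6 keeps both of its hydrogens, and the imine nitrogen on C7 keeps its own; no hydrogen moves in this step. Full equation for reference: `[H]/N=[C:7](/C)[O:1][C:4](=C)[NH2:6]>>[H]/N=[C:7](/C)[NH2:6].C=[C:4]=[O:1]`.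

Geometries come from one optimisation only, at B3LYP-D3(BJ)/def2-SVP in the gas phase: the saddle point plus the minima on either side. The other two levels are single points on those same structures.

Questions I want answered. How high is the climb to the saddle point at the geometry's own level? How does that number move when the level changes? And where do the products end up against the reactant?

Convention before any energy: unless something else is named, an energy here is an electronic energy at B3LYP-D3(BJ)/def2-SVP in the gas phase, and a barrier is counted from the minimum at the reactant end of the path.

For the climb, the calculation gives a barrier in electronic energy above the minimum at the reactant end of the path at B3LYP-D3(BJ)/def2-SVP in the gas phase that comes to 45.4 kcal/mol. For the product side it gives a reaction energy of 7.7 kcal/mol in electronic energy between the minima at the two ends of the path at B3LYP-D3(BJ)/def2-SVP in the gas phase.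

Next level, taken on the same structures. Here the calculation gives a barrier in electronic energy above the minimum at the reactant end of the path at M06-2X/def2-TZVP//B3LYP-D3(BJ)/def2-SVP in the gas phase that comes to 48.5 kcal/mol. As for the shift, set against B3LYP-D3(BJ)/def2-SVP, M06-2X/def2-TZVP//B3LYP-D3(BJ)/def2-SVP raises the barrier, counted from the minimum at the reactant end of the path, by 3.1 kcal/mol, both in electronic energy in the gas phase. The product side comes out with a reaction energy of 8.1 kcal/mol in electronic energy between the minima at the two ends of the path at M06-2X/def2-TZVP//B3LYP-D3(BJ)/def2-SVP in the gas phase.

Third level, again as single points. The calculation gives a barrier in electronic energy above the minimum at the reactant end of the path at ωB97M-V/def2-TZVP//B3LYP-D3(BJ)/def2-SVP in the gas phase that comes to 46.2 kcal/mol. The product side comes out with a reaction energy of 6.3 kcal/mol in electronic energy between the minima at the two ends of the path at ωB97M-V/def2-TZVP//B3LYP-D3(BJ)/def2-SVP in the gas phase. As for the shift in the climb, set against B3LYP-D3(BJ)/def2-SVP, ωB97M-V/def2-TZVP//B3LYP-D3(BJ)/def2-SVP moves the barrier, counted from the minimum at the reactant end of the path, by 0.8 kcal/mol, which counts as about the same, both in electronic energy in the gas phase.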